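The bonds to make and break can be read from `Clc1ccc[n:6]c1.FC(F)(F)[C:8](=[O:7])[O:5][OH:9]>>Clc1ccc[n+:6]([O-:9])c1.FC(F)(F)[C:8]([OH:7])=[O:5]`: N6-O9 and H9-O7 have to be made, O9-H9 and O9-O5 have to be broken. The step drawn here, read from left to right, is an oxidation of a pyridine at nitrogen to its N-oxide by a peracid. The pyridine, `Clc1ccc[n:6]c1`, is a six-membered ring of one nitrogen, N6, and five carbons. N6 has two ring carbons as neighbours and carries no hydrogen and no formal charge. A chlorine sits on a ring carbon, and one ring carbon lies between that carbon and N6. The peracid is `[O:7]=[C:8]([O:5][OH:9])C(F)(F)F`. Its C8 carries a trifluoromethyl group, a double bond to O7 and a single bond to O5. O5 is joined by a single bond to O9, and O9 carries H9. In the step, O9 goes over to N6 and O5 stays on C8. H9 leaves O9 and ends up on O7. C8-O7 drops to a single bond, and O5-C8 rises to a double bond. New in the ring product, `[O-:9][n+:6]1cccc(Cl)c1`, is the N6-O9 bond: N6 now bears a positive formal charge, and O9, with N6 as its one neighbour, a negative formal charge. New in the other product, `[O:5]=[C:8]([OH:7])C(F)(F)F`, is the H9-O7 bond, and C8 is now the carbon of a carboxylic acid, with O5 as its doubly bonded oxygen. Electronic energies in the gas phase, barriers from the separated molecules; both levels on geometries from B3LYP-D3(BJ)/def2-SVP. From B3LYP-D3(BJ)/def2-SVP to B3LYP-D3(BJ)/def2-TZVP this step's barrier goes from 5.8 kcal/mol to 6.7 kcal/mol: by +0.9 kcal/mol. Computed alike, 58 steps of its class show a median move of +1.5 kcal/mol; eight of ten moves range from +1.1 kcal/mol to +3.0 kcal/mol: this step lies under the lower end of that span. For a next step computed alike, put the B3LYP-D3(BJ)/def2-TZVP barrier at the B3LYP-D3(BJ)/def2-SVP barrier plus the class's median, allowance 1.5 kcal/mol: eight of ten or more of the counted steps lay inside. Left as it stands, this step's 5.8 kcal/mol at B3LYP-D3(BJ)/def2-SVP lies 0.9 kcal/mol from its barrier at B3LYP-D3(BJ)/def2-TZVP; adding the median gives 7.3 kcal/mol and leaves 0.6 kcal/mol: within the allowance; that allowance is the span's longer side from the median: a step can lie beyond the end nearer the median and within the allowance. This step is itself among the 58 steps counted.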